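At the reactant end of the path stand two separate molecules. One is `COC(=O)O[c:9]1nc[cH:2][n:4][n:3]1`, a six-membered ring with three nitrogen atoms: N3 and N4 are bonded to each other, C9 is bonded to N3 and to the third ring nitrogen and carries the methyl carbonate group through oxygen, and C2, which bears a hydrogen, is bonded to N4. The other is `[CH:8]#[C:7]CCOC`, with a carbon-carbon triple bond between C7 and C8; C8 is the terminal carbon and bears a hydrogen, and C7 carries the methoxyethyl chain. The reaction as drawn is `COC(=O)O[c:9]1nc[cH:2][n:4][n:3]1.COCC[C:7]#[CH:8]>>COCC[c:7]1[cH:2]cn[c:9](OC(=O)OC)[cH:8]1.[N:4]#[N:3]`.

The step drawn here, read from left to right, is a Diels-Alder reaction of a triazine or pyridazine with an alkyne in which dinitrogen leaves in the same kinetic step. From the saddle point the path followed at this level leads down to the aromatic ring and dinitrogen and passes the bicyclic adduct's geometry without stopping at a minimum.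

Reading the two sides of the drawing, C9-C8 and C2-C7 form, and C9-N3 and N4-C2 break. The new six-membered ring holds C9, C8, C7 and C2, along with the remaining ring nitrogen and the carbon between that nitrogen and C2. The carbonate group stays on C9 and the chain stays on C7, while N3 and N4 leave the ring as dinitrogen. Open are the place of the transition state on the path and the order in which these bonds change.

What follows is electronic energy at B3LYP-D3(BJ)/def2-SVP in the gas phase wherever nothing else is named, with each barrier counted from the complex of the two partners. By bond order is meant the Wiberg bond order in the IAO basis, by charge the IAO charge. C9 stands in C9-C8 and C9-N3, and C2 stands in C2-C7 and N4-C2. For these two carbons, 1% of the way along the stretch of the path in which the bonds change the electronic energy at B3LYP-D3(BJ)/def2-SVP in the gas phase lies 21.9 kcal/mol above the complex of the two partners; C9-C8 measures 2.47 Å (bond order 0.08), C2-C7 measures 2.54 Å (0.07), C9-N3 measures 1.34 Å (1.35), N4-C2 measures 1.34 Å (1.43).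

Where does the transition state lie? The transition state comes at 15% of the stretch of the path in which the bonds change. The calculation finds a barrier above the complex of the two partners, in electronic energy at B3LYP-D3(BJ)/def2-SVP in the gas phase that comes to 30.4 kcal/mol, and beside it a barrier above the complex of the two partners, in electronic energy at ωB97M-V/def2-TZVP//B3LYP-D3(BJ)/def2-SVP in the gas phase that comes to 30.8 kcal/mol. How far have the bond changes come at that saddle point? Judged by how far the bond changes have come at the transition state, 20% on average (under 40% early, over 60% late), the transition state is early; the per cent of the stretch says where it lies on the way, which is another measure.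

Do the bonds change together or one after the other? Along the path C9-C8 and C2-C7 change together, and along the path N4-C2 and C9-N3 change together. How do the two pairs stand to each other? Along the path C9-N3 lags behind C9-C8, and along the path C2-C7 changes before N4-C2. At what point of the stretch has each bond made half of its change? C9-C8 has made half of its change by 25% of the stretch of the path in which the bonds change, and C2-C7 has made half of its change by 27% of that stretch. Of the other pair, C9-N3 has made half of its change by 71% of that stretch, and N4-C2 has made half of its change by 71% of that stretch. In the calculation, the path runs in two stages through a single transition state, with no minimum between them.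

Attention now turns to N3 and N4, the two nitrogens that leave as dinitrogen. For these two atoms, 76% of the way along the stretch of the path in which the bonds change the electronic energy at B3LYP-D3(BJ)/def2-SVP in the gas phase lies 19.4 kcal/mol below the complex of the two partners; C9-C8 measures 1.47 Å (bond order 1.08), C2-C7 measures 1.48 Å (1.09), C9-N3 measures 1.75 Å (0.60), N4-C2 measures 1.76 Å (0.62). At 76% of that stretch the path is not yet at its end: the energy there lies 73.1 kcal/mol above the minimum at the product end of the path. The calculation gives a -92.5 kcal/mol reaction energy between the minima at the two ends of the path, in electronic energy at B3LYP-D3(BJ)/def2-SVP in the gas phase.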